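In the reaction as drawn, `C[N:1]=[N+:7]=[N-:8].CN(C)C(=O)[C:3](C)=[CH2:5]>>CN(C)C(=O)[C@@:3]1(C)[N:8]=[N:7][N:1](C)[CH2:5]1`, the azide is methyl azide: N1 bears a methyl group, N8 at the far end of the nitrogen chain bears no substituent, and N7 between them carries the formal positive charge, with the formal negative charge on N8. The alkene is an amide of methacrylic acid with two methyl groups on the amide nitrogen. Its C3 bears a methyl group and the dimethylamide group, attached through the carbonyl carbon, and its C5 is an unsubstituted methylene end. Two bonds form. N1-C5 forms between the methyl-bearing nitrogen of the azide and the methylene end of the alkene, and N8-C3 forms between the terminal nitrogen and the disubstituted alkene carbon. In the same step, N1-N7 drops to a single bond, and C5-C3 drops to a single bond. The product is a neutral ring of five atoms that holds all three nitrogen atoms and both alkene carbons; in it, C3 is a quaternary stereocentre and C5 a ring methylene.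

We have computed 35 reactions of this reaction's class ourselves and counted them into a card (a summary in numbers, counted over reactions of one class); as drawn, each of them is a 1,3-dipolar cycloaddition of an azide to an alkene; all of them pair an azide with 1,1-dicyanoethene or a 1,1-disubstituted alkene; the card takes, of each reaction, the path that bonds the substituted carbon of the alkene to the terminal nitrogen of the azide. The setting: electronic energy, ωB97M-V/def2-TZVP//B3LYP-D3(BJ)/def2-SVP, the gas phase; a barrier is measured from the separated molecules. With 17.1 kcal/mol as their median, eight of ten of the card's barriers fall between 15.1 kcal/mol and 22.0 kcal/mol. On its own members, one left out at a time, the card's estimate errs by 2.6 kcal/mol on the mean and stays within two kcal/mol for 51% of them. This reaction's own estimate, made without it, is 16.9 kcal/mol. The calculation on this reaction itself puts the barrier at 19.8 kcal/mol. This reaction's barrier falls inside the span of eight of ten of the card's barriers. The estimate is 2.9 kcal/mol too low; this miss is about as large as the card's mean error, 2.6 kcal/mol. At the saddle point, N1-C5 measures 1.92 Å to 2.16 Å in eight of ten of the card's reactions, 2.04 Å by the card's estimate and 2.07 Å in the calculation; N8-C3 measures 2.17 Å to 2.38 Å in eight of ten of the card's reactions, 2.25 Å by the card's estimate and 2.31 Å in the calculation. Of the two forming bonds, estimate and calculation have the same one as the longer: N8-C3.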